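I start with what the forecaster could see. It had the two drawn structures, `[H]/N=C/NC(C)=O` and `[H]/N=C/O/C(C)=N/[H]`, the list of bonds that change, and the level and the medium. It had no energy, no length, no frequency. I put myself in the same seat and read the structures.

The labelled reaction is `[H]/N=[CH:7]/[NH:4][C:2](C)=[O:9]>>[H]/N=[CH:7]/[O:9]/[C:2](C)=[N:4]/[H]`. C7 is the carbon of the imine group, and it hangs on N4. N4 is bonded to C2. C2 carries a methyl group and the oxygen O9. In the product C7 hangs on O9. That fixes the bookkeeping. O9-C7 forms. N4-C7 breaks. C2-N4 rises to a double bond. C2-O9 drops to a single bond. The hydrogen on N4 stays on N4. The methyl group stays on C2. The imine nitrogen stays on C7. One group moves across three atoms, from N4 over C2 to O9. With C7 that makes a ring of four reacting atoms at the transition state.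

Now the forecaster's reasoning, kept brief. The forecaster pictured C7 bridging N4 and O9 in that small ring. It reasoned that the orbital alignment in such a ring would be poor. It thought that C7 would have to reach O9 while its bond to N4 was still largely intact. It argued, mistakenly, that the lone pair on O9 would be tied up in the amide and so would be a reluctant attacker; in fact an amide ties up its nitrogen's lone pair and is more nucleophilic at oxygen. It thought the imine nitrogen might help a partly cationic C7 as the bonds lengthen. On balance the forecaster expected a costly climb. The forecaster judged the product to be the poorer of the two minima, and it inferred that the transition state should look like the product. It therefore guessed a late position. It expected the forming bond to be somewhat shorter than the breaking one at the saddle point.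

Now I go through the computed results, one item at a time. Geometry comes before energy.

I take the forming bond. The optimised saddle point has O9-C7 measuring 1.75 Å at the transition state. On this length, the forecast of 1.85 Å for O9-C7 was 0.10 Å too long, which counts as a hit. For scale, the path closes with O9-C7 measuring 1.37 Å at the product end of the path.

I turn to the breaking bond. It starts as N4-C7 measuring 1.39 Å at the reactant end of the path. The saddle point shows N4-C7 measuring 1.84 Å at the transition state. The forecast of 1.95 Å for N4-C7 was 0.11 Å too long, which counts as a hit.

Is this the right saddle point? The frequency analysis returns a single imaginary frequency of 657i cm-1. Within that mode, of the stretching of the two forming and breaking bonds in the imaginary mode, O9-C7 makes up 47%. Also, of the stretching of the two forming and breaking bonds in the imaginary mode, N4-C7 makes up 53%. As for the shape of the path, the path runs in one stage.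

Next question: how high is the climb? I need a convention before any energy: what follows is electronic energy at ωB97M-V/def2-TZVP on geometries from B3LYP-D3(BJ)/def2-SVP in the gas phase wherever nothing else is named, with each barrier counted from the minimum at the reactant end of the path. I check the spread among functionals. One value is a 60.9 kcal/mol barrier in electronic energy above the minimum at the reactant end of the path at B3LYP-D3(BJ)/def2-SVP in the gas phase. A second functional gives a 60.1 kcal/mol barrier in electronic energy above the minimum at the reactant end of the path at M06-2X/def2-TZVP//B3LYP-D3(BJ)/def2-SVP in the gas phase. The reference value is a 58.3 kcal/mol barrier in electronic energy above the minimum at the reactant end of the path at ωB97M-V/def2-TZVP//B3LYP-D3(BJ)/def2-SVP in the gas phase. Set against that figure, the blind forecast of 43.0 kcal/mol for the barrier in electronic energy above the minimum at the reactant end of the path at ωB97M-V/def2-TZVP//B3LYP-D3(BJ)/def2-SVP in the gas phase was 15.3 kcal/mol too low.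

I also want the other end of the path. The calculation finds a reaction energy of 20.0 kcal/mol in electronic energy between the minima at the two ends of the path at ωB97M-V/def2-TZVP//B3LYP-D3(BJ)/def2-SVP in the gas phase.

Last question: where on the way does the saddle point sit? Lengths alone do not tell me, so I move to bond orders. A word on terms: by bond order is meant the Wiberg bond order in the IAO basis, by charge the IAO charge, at B3LYP-D3(BJ)/def2-SVP. The two bonds to C7 come as O9-C7 with a bond order of 0.51 at the transition state and N4-C7 with a bond order of 0.49. The amide backbone shows C2-N4 with a bond order of 1.56 and C2-O9 with a bond order of 1.31. In terms of progress, O9-C7 has covered 50% of the way to its product bond order. Likewise, N4-C7 has covered 56% of the way to its product bond order. On average the two forming and breaking bonds stand at 53% of their change in bond order. The same analysis yields a synchronicity of 0.94 at the transition state. With regard to the position, the blind forecast that the transition state would be late does not hold: this is a central transition state.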